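`C=C/[CH:9]=[N+:7](/C)[O-:6].c1coc(C[C:4]#[CH:5])n1>>C=C[C@H:9]1[N:7](C)[O:6][C:4](Cc2ncco2)=[CH:5]1`

`C/[CH:9]=[N+:7](/C)[O-:6].c1coc(C[C:4]#[CH:5])n1>>C[C@@H:9]1[N:7](C)[O:6][C:4](Cc2ncco2)=[CH:5]1`

Taken from left to right as drawn, the one reaction is a 1,3-dipolar cycloaddition of a nitrone to an alkyne and so is the other.

The vinyl member carries a vinyl group on C9 where the methyl member carries a methyl group; that is the one change between the two structures. On the left-hand side of each reaction stand two molecules. One is a nitrone: C9 is double-bonded to N7, N7 bears a formal positive charge and a methyl group, and O6 on N7 bears a formal negative charge. The other, in both members, is a terminal alkyne: C5 carries a hydrogen and is triple-bonded to C4, and C4 is attached through a methylene carbon to a five-membered ring holding one nitrogen and one oxygen. On the right-hand side stands one molecule, with a new five-membered ring of C9, N7, O6, C4 and C5 and no formal charges. The bonds that the right-hand side has and the left-hand side has not are C9-C5 and O6-C4. No bond between the labelled atoms is gone: C9-N7 drops to a single bond, and C5-C4 drops to a double bond. The changed group stands directly on C9, an atom whose bonds change, on both sides.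

Either member's reaction energy is a difference between the separate, relaxed molecules of the two sides: right-hand side less left-hand side; the level B3LYP-D3(BJ)/def2-SVP and electronic energy are common to the four reaction energies; in the solvent model no structure is relaxed again: reactants and products stand as optimised in the gas phase; lower means more negative or less positive, and a lower member is named only where the two differ by more than 1.0 kcal/mol. Taken in the gas phase, the reaction energy is -45.0 kcal/mol in the vinyl member's case and -51.1 kcal/mol in the methyl member's; the two differ by 6.1 kcal/mol, with the methyl member the lower. The vinyl member has a reaction energy of -39.8 kcal/mol in a conductor-like polarizable continuum model of acetonitrile, the methyl member one of -45.7 kcal/mol: a difference of 5.9 kcal/mol, and the methyl member lies lower. On paper, the methyl member's reaction forwards and the vinyl member's backwards add up to an exchange, whose energy is the methyl member's reaction energy less the vinyl member's. Between the gas phase and the conductor-like model of acetonitrile the shifts in reaction energy are +5.2 kcal/mol for the vinyl member, +5.4 kcal/mol for the methyl member: the difference goes from -6.1 kcal/mol to -5.9 kcal/mol, a change of 0.2 kcal/mol. The count for this class covers 301 pairs built from 307 reactions: 0.4 kcal/mol is the median size of a difference's change, 5.4 kcal/mol that of a reaction energy's shift; in eight pairs out of ten the change is 1.0 kcal/mol or less; ranking is possible in the gas phase for 193 pairs: in the conductor-like model of acetonitrile the ranking comes out the same in 174, opposite in none, too close to call in 19; that count includes this pair. For a pair of the class that was not counted, take the difference in the conductor-like model of acetonitrile to be its value in the gas phase: within 1.0 kcal/mol of that value eight times out of ten; in 174 of the 193 ranked pairs the lower member stays the same; the 0.4 kcal/mol of a difference compares with 5.4 kcal/mol for a reaction energy on its own: at least double; whether the continuum model is right in itself, these counts do not say. This pair's own difference changes by 0.2 kcal/mol between the two settings, within the rule's 1.0 kcal/mol; the methyl member stays the lower member, in the gas phase and in the conductor-like model of acetonitrile.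

How often such an estimate holds was counted on some computed cases of the class; for further cases it may hold less often.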